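`CCC/[C:8]([CH:5]=[C:6](C)[CH3:2])=[N:9]\C`

A: Start with the groups around the reacting atoms. C2 is a methyl carbon on C6, and H2 is one of its hydrogens. C6 carries a second methyl group and a double bond to C5. C5 bears one hydrogen and is joined to C8. C8 carries a propyl chain and a double bond to N9, and N9 carries a methyl group.

B: Draw the whole step for me.

A: The reaction is `CCC/[C:8]([CH:5]=[C:6](C)[CH3:2])=[N:9]\C>>CCC/[C:8](=[CH:5]/[C:6](C)=[CH2:2])[NH:9]C`.

B: Which bonds have to change between the two sides?

A: H2-N9 forms and H2-C2 breaks. C2-C6 rises to a double bond, C5-C8 rises to a double bond, C6-C5 drops to a single bond and C8-N9 drops to a single bond.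

B: What class of step is that?

A: The step drawn here, read from left to right, is a [1,5] sigmatropic shift of hydrogen from a methyl group, cis to the imine carbon and facing the lone pair of nitrogen, to the nitrogen of a 1-azadiene, giving a dienamine.

B: How would one judge its height from the structures alone?

A: The forecaster reasoned that a strong carbon-hydrogen bond must stretch while the chain closes into a ring. It thought that nitrogen as the receiving end should help somewhat.

B: And the energy of the product?

A: The forecaster argued that the exchange of bonds would be slightly unfavourable, since imines should lie below their enamine tautomers. It expected the new conjugated diene to recover part of this, and it expected the product to end uphill of the reactant.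

B: Then let us have the calculation. What is the convention?

A: Energies are given in electronic energy at ωB97M-V/def2-TZVP//B3LYP-D3(BJ)/def2-SVP in the gas phase and a barrier is counted from the reactant at its lowest located minimum, unless something else is named. For this step the calculation gives a barrier of 27.5 kcal/mol above the reactant at its lowest located minimum, in electronic energy at ωB97M-V/def2-TZVP//B3LYP-D3(BJ)/def2-SVP in the gas phase.

B: On the height of the climb, the blind forecast of 33.0 kcal/mol for the barrier in electronic energy above the reactant at its lowest located minimum at ωB97M-V/def2-TZVP//B3LYP-D3(BJ)/def2-SVP in the gas phase proved 5.5 kcal/mol too high. That figure is bare electronic energy, though. What comes next?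

A: A molecule keeps some vibrational energy even in its lowest state. With that term the step has a barrier of 24.9 kcal/mol above the reactant at its lowest located minimum, in electronic energy with zero-point energy at ωB97M-V/def2-TZVP//B3LYP-D3(BJ)/def2-SVP in the gas phase.

B: And enthalpy?

A: Enthalpy brings a barrier of 24.2 kcal/mol above the reactant at its lowest located minimum, in enthalpy at ωB97M-V/def2-TZVP//B3LYP-D3(BJ)/def2-SVP in the gas phase.

B: Free energy?

A: The harmonic treatment gives a barrier of 27.0 kcal/mol above the reactant at its lowest located minimum, in free energy (harmonic, 1 atm) at ωB97M-V/def2-TZVP//B3LYP-D3(BJ)/def2-SVP in the gas phase.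

B: What about the low modes?

A: Treated in Grimme's way, they give a barrier of 25.9 kcal/mol above the reactant at its lowest located minimum, in free energy (low modes after Grimme, 1 atm) at ωB97M-V/def2-TZVP//B3LYP-D3(BJ)/def2-SVP in the gas phase.

B: And the standard state?

A: The other standard state gives a barrier of 27.0 kcal/mol above the reactant at its lowest located minimum, in free energy (harmonic, 1 M) at ωB97M-V/def2-TZVP//B3LYP-D3(BJ)/def2-SVP in the gas phase and a barrier of 25.9 kcal/mol above the reactant at its lowest located minimum, in free energy (low modes after Grimme, 1 M) at ωB97M-V/def2-TZVP//B3LYP-D3(BJ)/def2-SVP in the gas phase.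

B: Now keep the structures and change the method.

A: Keeping the structures of the saddle point and of the minima on both sides as B3LYP-D3(BJ)/def2-SVP gave them, the barrier in electronic energy above the reactant at its lowest located minimum in the gas phase is 23.1 kcal/mol at B3LYP-D3(BJ)/def2-SVP, 28.8 kcal/mol at M06-2X/6-31G(d), 22.8 kcal/mol at PBE0-D3(BJ)/def2-TZVP, 26.6 kcal/mol at ωB97X-D/def2-TZVP and 27.5 kcal/mol at ωB97M-V/def2-TZVP.

B: How does each stand against the method that made the geometries?

A: Taking them in turn, with B3LYP-D3(BJ)/def2-SVP as the reference, M06-2X/6-31G(d)//B3LYP-D3(BJ)/def2-SVP gives a barrier, counted from the reactant at its lowest located minimum, that is 5.7 kcal/mol higher, in electronic energy in the gas phase. Next, with B3LYP-D3(BJ)/def2-SVP as the reference, ωB97X-D/def2-TZVP//B3LYP-D3(BJ)/def2-SVP gives a barrier, counted from the reactant at its lowest located minimum, that is 3.5 kcal/mol higher, in electronic energy in the gas phase. Finally, with B3LYP-D3(BJ)/def2-SVP as the reference, PBE0-D3(BJ)/def2-TZVP//B3LYP-D3(BJ)/def2-SVP moves the barrier, counted from the reactant at its lowest located minimum, by no more than 0.3 kcal/mol, in electronic energy in the gas phase: the two values count as about the same.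

B: Where does the step lead?

A: The path ends with a reaction energy that comes to 2.9 kcal/mol between the minima at the two ends of the path, in electronic energy at ωB97M-V/def2-TZVP//B3LYP-D3(BJ)/def2-SVP in the gas phase. The geometry method shows a reaction energy that comes to 1.9 kcal/mol between the minima at the two ends of the path, in electronic energy at B3LYP-D3(BJ)/def2-SVP in the gas phase. The separate species have a reaction energy that comes to 3.0 kcal/mol between the reactant and the product, each at its lowest located minimum, in electronic energy at ωB97M-V/def2-TZVP//B3LYP-D3(BJ)/def2-SVP in the gas phase.

B: The blind forecast of 5.0 kcal/mol for the reaction energy in electronic energy between the reactant and the product, each at its lowest located minimum at ωB97M-V/def2-TZVP//B3LYP-D3(BJ)/def2-SVP in the gas phase proved 2.0 kcal/mol too high, which counts as a hit.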